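`CC(=O)[N-:1]/[N+:7](C)=[N:5]/C.C/[CH:2]=[CH:3]/C>>CC(=O)[N:1]1[N:7](C)[N:5](C)[C@@H:2](C)[C@@H:3]1C`

`CC(=O)[N-:1]/[N+:7](C)=[N:5]/C.C/[CH:3]=[CH:2]/[N+](=O)[O-]>>CC(=O)[N:1]1[N:7](C)[N:5](C)[C@@H:2]([N+](=O)[O-])[C@@H:3]1C`

The pair shown is made of two reactions of a single class: each time, from left to right as drawn, a 1,3-dipolar cycloaddition of an azimine to an alkene.

The single change between the two structures lies on C2: the methyl member bears a methyl group on that carbon, and the nitro member bears a nitro group. On the left-hand side of each reaction stand two molecules. One is an azimine, an open chain of three nitrogens, N1, N7 and N5, in which N1 carries an acetyl group and a formal negative charge, N7 carries a methyl group and a formal positive charge, and N5 carries a methyl group and is double-bonded to N7. The other is an alkene with the double bond C2-C3, and C3 carries a methyl group. On the right-hand side of each reaction stands one molecule, a neutral five-membered ring of the atoms N1, N7, N5, C2 and C3. This ring has two bonds that the left-hand side lacks: N5-C2 forms and N1-C3 forms. N5-N7 drops to a single bond, and C2-C3 drops to a single bond, so both double bonds of the left-hand side are gone. The changed group stands directly on C2 on both sides: on an alkene carbon on the left, on a ring carbon bonded to N5 and C3 on the right.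

Either member's reaction energy is a difference between the separate, relaxed molecules of the two sides: right-hand side less left-hand side; lower means more negative or less positive, and a lower member is named only where the two differ by more than 1.0 kcal/mol; the four numbers rest on the structures optimised at B3LYP-D3(BJ)/def2-SVP; the reaction energies compared are electronic ones, for the gas phase. The reaction energies at B3LYP/def2-SVP are -35.6 kcal/mol (the methyl member) and -37.0 kcal/mol (the nitro member); the difference comes to 1.4 kcal/mol, and the lower value belongs to the nitro member. At B3LYP-D3(BJ)/def2-SVP, -45.5 kcal/mol is computed as the reaction energy of the methyl member, -47.9 kcal/mol as that of the nitro member; the difference comes to 2.4 kcal/mol, and the lower value belongs to the nitro member. On paper, the nitro member's reaction forwards and the methyl member's backwards add up to an exchange, whose energy is the nitro member's reaction energy less the methyl member's. The methyl member's reaction energy shifts by -9.9 kcal/mol between B3LYP/def2-SVP and B3LYP-D3(BJ)/def2-SVP; the nitro member's shifts by -10.9 kcal/mol; that takes the difference from -1.4 kcal/mol to -2.4 kcal/mol: a change of 1.0 kcal/mol. In this class, where 300 pairs of 222 reactions are counted, a reaction energy shifts by 9.4 kcal/mol in the median, a difference by 0.5 kcal/mol (sizes only); eight in ten differences change by 1.1 kcal/mol at most; a lower member can be named at B3LYP/def2-SVP in 228 pairs: at B3LYP-D3(BJ)/def2-SVP the same member is lower in 213, the other in none, and the call is too close in 15; this pair was itself counted for the class. For a pair of the class that was not counted, take the difference as it stands at B3LYP/def2-SVP and use that value at B3LYP-D3(BJ)/def2-SVP: eight pairs out of ten stay within 1.1 kcal/mol; in 213 of the 228 ranked pairs the lower member stays the same; for a single reaction energy the median shift is 9.4 kcal/mol: at least twice a difference's 0.5 kcal/mol; the accuracy of either level is not what these counts test. This pair's own difference changes by 1.0 kcal/mol between the two settings, within the rule's 1.1 kcal/mol; and the nitro member keeps the lower reaction energy from B3LYP/def2-SVP to B3LYP-D3(BJ)/def2-SVP.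

How often such an estimate holds was counted on some computed cases of the class; for further cases it may hold less often.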